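`CC[N+:1](=[CH2:3])[O-:9].c1coc(C[C:4]#[CH:7])n1`

Two bonds have to be made, C3-C4 and O9-C7, and the reaction as drawn is `CC[N+:1](=[CH2:3])[O-:9].c1coc(C[C:4]#[CH:7])n1>>CC[N:1]1[CH2:3][C:4](Cc2ncco2)=[CH:7][O:9]1`. No bond between two atoms is lost in the drawing: C3-N1 drops to a single bond, and C4-C7, a triple bond on the left, stands as a double bond on the right. C3 and C4 lie in different molecules on the left, and so do O9 and C7.

One partner is `[CH2:3]=[N+:1]([O-:9])CC`. Its nitrogen, N1, carries a formal positive charge and an ethyl group. N1 is joined to the methylene carbon C3 by a double bond and to O9 by a single bond, and O9 carries a formal negative charge. The other partner is `[CH:7]#[C:4]Cc1ncco1`. Its triple bond lies between C4 and the terminal carbon C7, which bears a hydrogen. C4 is joined to a methylene group, and that group is joined to a ring. This ring has five atoms, among them one oxygen and one nitrogen, and the methylene group stands on the carbon between those two.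

The drawn product is `CC[N:1]1[CH2:3][C:4](Cc2ncco2)=[CH:7][O:9]1`. There N1, C3, C4, C7 and O9 are linked in a ring, closed by C3-C4 on one side and by O9-C7 on the other. N1 keeps its ethyl group, C4 keeps the methylene group with the ring on it, and C7 keeps its hydrogen. N1 and O9 carry no formal charge in this structure.

The step drawn here, read from left to right, is a 1,3-dipolar cycloaddition of a nitrone to an alkyne.

Two conventions come in here. Unless something else is named, an energy here is an electronic energy at B3LYP-D3(BJ)/def2-SVP in the gas phase and a barrier is counted from the complex of the two partners. The bond orders are of Wiberg's kind, in the IAO basis.

Where does the transition state lie? The transition state comes at 41% of the stretch of the path in which the bonds change.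

What lengths and bond orders do C3-C4 and O9-C7 have at that point? The point at 41% of the stretch of the path in which the bonds change has an electronic energy at B3LYP-D3(BJ)/def2-SVP in the gas phase of 15.7 kcal/mol above the complex of the two partners, with 2.15 Å for C3-C4 (bond order 0.36), 2.10 Å for O9-C7 (0.34).

How high is the climb from the complex of the two partners? The calculation finds a barrier of 15.7 kcal/mol in electronic energy above the complex of the two partners at B3LYP-D3(BJ)/def2-SVP in the gas phase. Right beside it stands a barrier of 19.4 kcal/mol in electronic energy above the complex of the two partners at ωB97M-V/def2-TZVP//B3LYP-D3(BJ)/def2-SVP in the gas phase.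

Is the transition state early or late? Early or late is judged here by the bond orders: on average the two forming bonds have come 33% of their way at the transition state (early under 40%, late over 60%), which makes it early; the place on the way, in per cent of the stretch, is a second measure. Along the path the bonds change in one stage.

How do C3-C4 and O9-C7 stand on the other side of the transition state? The point at 74% of the stretch of the path in which the bonds change has an electronic energy at B3LYP-D3(BJ)/def2-SVP in the gas phase of 4.5 kcal/mol below the complex of the two partners, with 1.72 Å for C3-C4 (bond order 0.83), 1.78 Å for O9-C7 (0.75). The point at 74% of that stretch is not the path's end: its energy stands 37.4 kcal/mol above the minimum at the product end of the path. The step has a reaction energy of -41.9 kcal/mol in electronic energy between the minima at the two ends of the path at B3LYP-D3(BJ)/def2-SVP in the gas phase.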